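`[Pd+:4]([c:5]1c(C(NNC(c2cc(C(F)(F)F)ccc2)=O)=O)nccn1)(<-[OH:1][B-:6]1(OCCO1)[c:3]1ccc(F)cc1)<-[P:2](C)(c1ccccc1)C`

Both sides of the step keep the pyrazine ring on Pd4 through C5, and the chain on the neighbouring ring carbon, with its amide carbonyls, its nitrogen-nitrogen link and its trifluoromethylphenyl end, comes through untouched. The glycol ring on B6 stays whole as well, and O1 stays bonded to both B6 and Pd4.

Here is the step: `[Pd+:4]([c:5]1c(C(NNC(c2cc(C(F)(F)F)ccc2)=O)=O)nccn1)(<-[OH:1][B-:6]1(OCCO1)[c:3]1ccc(F)cc1)<-[P:2](C)(c1ccccc1)C>>[Pd:4](<-[OH:1][B:6]1OCCO1)(<-[P:2](C)(C)c1ccccc1)([c:3]1ccc(F)cc1)[c:5]1nccnc1C(NNC(=O)c1cccc(c1)C(F)(F)F)=O`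

The step is a transmetalation from boron to palladium. In the starting structure, B6 holds the hydroxy oxygen O1, the glycol oxygens and a fluorophenyl ring through C3, with the fluorine opposite C3 on that ring. Boron carries a formal negative charge there and palladium a formal positive one, while both are neutral in the end structure. Pd4 carries dimethylphenylphosphine through P2. Energies and geometries come from a neural network potential named OrbMol v2. In the end structure, B6 holds only its oxygens and the fluorophenyl ring sits on Pd4, which makes that ring the group that moves.

The drawing gives connections alone, and a few questions stay open. Which bonds change? The bond Pd4-C3 is completed, and C3-B6 is lost. Does C3 start out away from the metal? The drawing leaves it out, but C3 bridges B6 and Pd4 from the start. Pd4-C3 is 2.33 Å at the outset, 2.17 Å at the top and 2.06 Å at the finish. At the outset C3-B6 is 1.65 Å, at the top 1.96 Å.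

What do the other bonds on Pd4 do meanwhile? At the top Pd4-C5 is 1.97 Å; it is 1.97 Å at the outset and 1.96 Å at the finish. Pd4-P2 moves from 2.23 Å through 2.28 Å at the top to 2.35 Å, and at the outset Pd4-O1 is 2.11 Å, at the top 2.14 Å. How does the metal arrange its neighbours? At the top the four atoms on Pd4 pair off, C3 across from P2 and O1 across from C5. The angle P2-Pd4-C3 is 176° at the top and 177° at the finish. What happens at boron as it lets go of C3? The sum of the three oxygen-boron-oxygen angles at B6 goes from 326° at the outset to 341° at the top and to 360° at the finish.

The potential was trained to match ωB97M-V with def2-TZVPD. Now for the energies of the same three points. Counting starts at the first minimum, in gas-phase electronic energy. Getting over takes a climb of 7.5 kcal/mol to the saddle point. A single starting conformer underlies the barrier. The second minimum sits 9.1 kcal/mol below the first. The profile also gives 16.6 kcal/mol for the reverse step. No further arrangement of the groups round palladium was computed.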